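`CC/[N:2]=[CH:9]/[CH:4]=[N+:6]=[N-:8]`

An ethyl group sits on the imine nitrogen N2 of the reactant, one hydrogen sits on each of C9 and C4, and the terminal diazo nitrogen N8 bears no substituent: `CC/[N:2]=[CH:9]/[CH:4]=[N+:6]=[N-:8]>>CC[n:2]1[cH:9][cH:4][n:6][n:8]1`. As drawn, from left to right, this step is a ring closure of an alpha-diazoimine to a 1,2,3-triazole. The open chain runs N2, C9, C4, N6, N8, with N2 doubly bonded to C9, C9 singly bonded to C4, C4 doubly bonded to N6, and N6 doubly bonded to N8. N6 carries the formal positive charge and N8 the formal negative charge. The two ends of this chain are joined by one new bond: N2-N8 forms. N2-C9 and C4-N6 drop to single bonds, and C9-C4 rises to a double bond. The product is a five-membered ring with no formal charges, in which N2 bears the ethyl group, C9 and N8.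

Geometries from B3LYP-D3(BJ)/def2-SVP; on them electronic energies in the gas phase, barriers from the reactant at its lowest located minimum. The barrier of this step: 12.0 kcal/mol at M06-2X/def2-TZVP; 9.6 kcal/mol at ωB97M-V/def2-TZVP; the move, -2.4 kcal/mol. The 80 steps of its class computed alike show -2.4 kcal/mol in the median for that change, eight of ten between -3.0 kcal/mol and -1.9 kcal/mol: this step lies inside that span. What carries over to a next step computed alike is the barrier at M06-2X/def2-TZVP plus the class's median, with an allowance of 0.6 kcal/mol, as an estimate of the barrier at ωB97M-V/def2-TZVP: of the steps counted, eight of ten or more bear that out. With nothing added this step's barriers at M06-2X/def2-TZVP and at ωB97M-V/def2-TZVP lie 2.4 kcal/mol apart; adding the median gives 9.6 kcal/mol and leaves 0.0 kcal/mol: within the allowance. This step is itself among the 80 steps counted.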